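In `N#Cc1cccc([C:6]2=[C:9](Cl)[C@H:1]3CC[C@@H:4]2[C:2]3=[O:3])c1>>N#Cc1cccc([C:6]2=[CH:4]CC[CH:1]=[C:9]2Cl)c1.[C-:2]#[O+:3]` two bonds have to be broken, C1-C2 and C4-C2, and double bonds have to be made at C1-C9 and C6-C4.

The step drawn here, read from left to right, is a cheletropic loss of carbon monoxide from a cyclic ketone to a diene.

On the left stands a bicyclic ketone. Its six-membered carbon ring runs from C1 through C9, C6 and C4, then back to C1 through two methylene carbons. The carbonyl carbon C2 spans that ring as a one-atom bridge, bonded to C1 and to C4, and it carries O3 as a double-bonded oxygen. C1 and C4 are the two bridgehead carbons, and each bears one hydrogen and one methylene neighbour. Across the ring from those methylene carbons lies the drawn double bond C9-C6.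

The reacting atoms carry different groups. C9 bears a chlorine atom. C6 bears an aryl group, a benzene ring with a cyano group at the meta position to the point of attachment. The chlorine-bearing carbon is therefore bonded to C1, and the aryl-bearing carbon to C4.

Now count the bonds at each atom. With C2 gone, C1 and C4 each have a valence to fill, and the double bond between C9 and C6 sits right beside them. C1-C9 rises to a double bond, C6-C4 rises to a double bond, and C9-C6 drops to a single bond. C2 departs with O3, and C2-O3 rises to a triple bond. That pair is carbon monoxide, the second product on the right.

No pair of atoms that stood apart in the ketone becomes bonded: every change is either a break at C2 or a shift in bond order. The six-membered ring stays whole, and on the right it is a cyclohexadiene. C9 and C6 are the inner carbons of its diene, still bearing the chlorine and the aryl group, and C1 and C4 are the outer ends, each still with its hydrogen. The two methylene carbons and the cyano group take no part in the bond changes as drawn.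

Energies are electronic, at B3LYP-D3(BJ)/def2-SVP in the gas phase, counted from the minimum at the reactant end of the path; how far a bond has come means the share made of its change in Wiberg bond order between the path's two ends. 35.4 kcal/mol is the barrier, +9.7 kcal/mol the reaction energy. The saddle point in numbers: C1-C2 2.16 Å (bond order 0.36) and C4-C2 2.05 Å (bond order 0.42). There the two breaking bonds have come 57% of their way on the mean; in its class, 333 steps computed alike, the median is 58% and eight of ten lie between 56% and 60%: this step lies at the lower edge of that span, within a point of its end. Halved at the median of their reaction energies, +28.4 kcal/mol, these steps show a median of 57% at the saddle points of the less uphill half and of 58% in the other half: within a point of each other: in this class the two halves do not part; this step is of the less uphill half. Beside two other classes computed alike, from the most downhill on, each with its median reaction energy and the median of how far the bonds have come at its saddle points: 118 steps of the kind a 1,3-dipolar cycloaddition of a nitrile oxide to an alkyne: -76.2 kcal/mol, 18%; 657 steps of the kind a 1,3-dipolar cycloaddition of a diazo compound to an alkene: -23.3 kcal/mol, 34%; this step's own class, 333 steps: +28.4 kcal/mol, 58%. A next step of this step's class has 2 points to allow for around the class's median: eight of ten or more of its steps keep within that. At the more reliable ωB97M-V/def2-TZVP the median reaction energy for the 1,3-dipolar cycloaddition of a diazo compound to an alkene would be about -31 kcal/mol in place of -23.3 kcal/mol.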